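Notes to self on one step, written so that I can redo the reasoning later. The forecaster could see the two structures, the bonds that change, the level, the medium and what was asked. It could see no number of the calculation: no energy, no length, no bond order. Everything it said had to come from reading the drawing, and I start there too.

The step as drawn: `COC(=O)C[N:8]=[C:3]=[N:4]C.C[C:1](=[O:2])[OH:10]>>COC(=O)C[NH:8]/[C:3](=[N:4]/C)[O:2][C:1](C)=[O:10]`.

As drawn, from left to right, this step is an addition of a carboxylic acid to a carbodiimide over a ring of six, giving the O-acylisourea.

Partner A is `C[N:4]=[C:3]=[N:8]CC(=O)OC`, which bears C3, N4 and N8, and partner B is `C[C:1](=[O:2])[OH:10]`, which bears C1, O2, H10 and O10.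

In partner A, C3 is the middle carbon, with a double bond to N8 and a double bond to N4. N8 carries a methylene group that leads on to the methyl ester, and N4 carries a methyl group. In partner B, C1 bears a methyl group and two oxygens: O2, drawn double-bonded, and O10, which holds H10. Reading across to the product, N8-H10 forms, C3-O2 forms and O10-H10 breaks. N8-C3 drops to a single bond, O2-C1 drops to a single bond and C1-O10 rises to a double bond.

Now what the forecaster made of this. The forecaster reasoned that O2 would attack C3 while H10 passed from O10 to N8. It thought C3 strongly electrophilic because it sat between two nitrogens in a cumulene. The forecaster pictured O2, C1, O10, H10, N8 and C3 as one ring with the proton moving along it. The forecaster reasoned that the barrier would hold an electronic part from a neutral carbonyl oxygen attacking and a free-energy cost from bringing two molecules together. From those two parts it guessed a value for the barrier. It expected C3-O2 to be still long at the transition state. The forecaster thought H10 would stand closer to N8 than to O10. It guessed a length for each of these two bonds. It expected the saddle point to be central between reactant and product.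

How high is the climb? Energies are given in free energy (low modes after Grimme, 1 M) at ωB97M-V/def2-TZVP//B3LYP-D3(BJ)/def2-SVP in the gas phase, unless something else is named, and a barrier is counted from the separated molecules. The calculation gives an 18.3 kcal/mol barrier in free energy (low modes after Grimme, 1 M) above the separated molecules at ωB97M-V/def2-TZVP//B3LYP-D3(BJ)/def2-SVP in the gas phase. The blind forecast of 23.0 kcal/mol for the barrier in free energy (low modes after Grimme, 1 M) above the separated molecules at ωB97M-V/def2-TZVP//B3LYP-D3(BJ)/def2-SVP in the gas phase was 4.7 kcal/mol too high. For the step as a whole there is a -4.2 kcal/mol reaction energy in free energy (low modes after Grimme, 1 M) between the separate, relaxed molecules of the two sides at ωB97M-V/def2-TZVP//B3LYP-D3(BJ)/def2-SVP in the gas phase.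

Which atoms carry the motion at the top? The transition state has a single imaginary frequency of 603i cm-1. Looking at that mode, of the stretching of the three forming and breaking bonds in the imaginary mode, O10-H10 makes up 55%; of the stretching of the three forming and breaking bonds in the imaginary mode, C3-O2 makes up 8%.

Then the geometry, starting with the bond that nitrogen makes to the proton. The optimised structure has an N8-H10 distance of 1.18 Å at the transition state. The forecast of 1.25 Å for N8-H10 was 0.07 Å too long, which counts as a hit. The same bond ends with an N8-H10 distance of 1.02 Å at the product end of the path. On the oxygen side of the proton there is an O10-H10 distance of 1.00 Å at the reactant end of the path, and then an O10-H10 distance of 1.32 Å at the transition state.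

Now the carbon-oxygen bond of the ring. In the calculation there is a C3-O2 distance of 2.06 Å. The forecast of 1.90 Å for C3-O2 was 0.16 Å too short. The new bond finishes with a C3-O2 distance of 1.40 Å at the product end of the path.

Distances are one measure, and two others come next. By bond order is meant the Wiberg bond order in the IAO basis, by charge the IAO charge, at B3LYP-D3(BJ)/def2-SVP. The bond order of N8-H10 at the transition state, 0.54, is larger than that of C3-O2, 0.25. The bond being given up stands with O10-H10 with a bond order of 0.33 at the transition state. Around the ring the remaining bonds show C1-O10 with a bond order of 1.42, N8-C3 with a bond order of 1.46 and O2-C1 with a bond order of 1.46. On the other side of the middle carbon there is N4-C3 with a bond order of 2.11.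

Where has the charge gone? Partner A has given up 0.19 e of charge at the transition state, and partner B has taken up 0.19 e of charge at the transition state. Atom by atom, there is a charge of 0.36 e on C3 at the reactant end of the path, then a charge of 0.42 e on C3 at the transition state. For the carbonyl oxygen there is a charge of -0.49 e on O2 at the reactant end of the path, then a charge of -0.51 e on O2 at the transition state. On the nitrogen that takes up the proton there is a charge of -0.35 e on N8 at the reactant end of the path, then a charge of -0.32 e on N8 at the transition state.

How far has each bond come? N8-H10 has covered 58% of the way to its product bond order. O10-H10 has covered 58% of the way to its product bond order. C3-O2 has covered 27% of the way to its product bond order. As for the sequence, along the path the bonds change in one stage. Along the path N8-H10 and O10-H10 change together, and along the path N8-H10 changes before C3-O2. On average the three forming and breaking bonds stand at 47% of their change in bond order at the transition state. The blind forecast that the transition state would be central holds: the saddle point is central.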